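`CC(C)/[CH:9]=[S+:7]/[O-:1].C1CC1[CH:5]=[CH2:4]>>CC(C)[C@@H:9]1[S:7][O:1][CH2:4][C@H:5]1C1CC1`

`CC(C)/[CH:9]=[S+:7]/[O-:1].CC(C)O[CH:5]=[CH2:4]>>CC(C)O[C@H:5]1[C@H:9](C(C)C)[S:7][O:1][CH2:4]1`

Each of the two reactions drawn here, read from left to right, is a 1,3-dipolar cycloaddition of a sulfine (a thiocarbonyl oxide) to an alkene.

The single change between the two structures lies on the alkene: the cyclopropyl member carries a cyclopropyl group on C5, and the isopropoxy member carries an isopropoxy group there, bound to C5 through its oxygen atom. C5 receives a new bond in the reaction, and the varied group stands directly on it. The alkene is otherwise the same in both members: C5 bears one hydrogen and is double-bonded to C4, a methylene end. The sulfine is also the same molecule in both. Its C9 bears one hydrogen and an isopropyl group and is double-bonded to S7, which carries a formal positive charge; O1, bound to S7, carries a formal negative charge. Two bonds form in each reaction, C9-C5 and O1-C4, and none breaks as drawn. C9-S7 drops to a single bond, and so does C5-C4. Each product is a neutral five-membered ring running through C9, S7, O1, C4 and C5 and closing back to C9. The isopropyl group stands on C9 and the varied group on C5, two adjacent ring atoms.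

A barrier means, for both members, the height above the separated molecules; at 1.0 kcal/mol or less a gap counts as too close to call; both levels use one set of geometries, optimised at B3LYP-D3(BJ)/def2-SVP; the numbers compared are electronic energies in the gas phase. At B3LYP-D3(BJ)/def2-SVP the barrier is 12.2 kcal/mol for the cyclopropyl member and 13.4 kcal/mol for the isopropoxy member; the gap is 1.2 kcal/mol, and the lower barrier is the cyclopropyl member's. At ωB97M-V/def2-TZVP the calculation gives 23.4 kcal/mol for the cyclopropyl member and 26.3 kcal/mol for the isopropoxy member; between the two lies a gap of 2.9 kcal/mol, the cyclopropyl member being the lower. Going from B3LYP-D3(BJ)/def2-SVP to ωB97M-V/def2-TZVP, the barrier of the cyclopropyl member moves by +11.2 kcal/mol, that of the isopropoxy member by +12.9 kcal/mol; the isopropoxy member's barrier less the cyclopropyl member's makes a gap of +1.2 kcal/mol before the change and of +2.9 kcal/mol after, a move of 1.7 kcal/mol. Over 436 counted pairs, made of 356 reactions of this class, by size, the median move is 11.6 kcal/mol for a barrier and 0.7 kcal/mol for a gap, and eight gaps of ten move by 1.1 kcal/mol or less; where the gap is called at B3LYP-D3(BJ)/def2-SVP, in 297 pairs, the order holds at ωB97M-V/def2-TZVP in 249, turns in none and is too close to call in 48; this pair is among those counted. Should a further pair of this class come up, the gap at ωB97M-V/def2-TZVP is usually found within 1.1 kcal/mol of the gap at B3LYP-D3(BJ)/def2-SVP; against a gap's 0.7 kcal/mol, a barrier's own median move is 11.6 kcal/mol: twice as much or more; these numbers are on the change of level alone, not on how true either level is. Here the gap moves by 1.7 kcal/mol, which is beyond the allowance of 1.1 kcal/mol; and the order stands: the lower barrier is the cyclopropyl member's at B3LYP-D3(BJ)/def2-SVP and at ωB97M-V/def2-TZVP.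

How often such an estimate holds was counted on some computed cases of the class; for further cases it may hold less often.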